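Start with what sits at the reacting atoms, and keep this reaction in front of you: `COC(OC)/[N:8]=[CH:7]/[CH:4]=[CH:2]\[O:6][SiH:3](C)C>>COC(OC)[N:8](/[CH:7]=[CH:4]\[CH:2]=[O:6])[SiH:3](C)C`. As drawn, from left to right, this step is a 1,5-shift of a silyl group from oxygen to nitrogen. What does silicon carry? Si3 bears one hydrogen and two methyl groups, and its fourth bond goes to O6. You can read O6 as the oxygen of a silyl enol ether: it is joined to C2, and C2 carries one hydrogen and a double bond to C4. What stands at the other end of the chain? N8, an imine nitrogen, bears a dimethoxymethyl group and a double bond to C7. C7 and C4 each carry one hydrogen, and a single bond joins them. Now, which bonds change? O6-Si3 breaks and N8-Si3 forms. N8-C7 drops to a single bond, C7-C4 rises to a double bond, C4-C2 drops to a single bond, and C2-O6 rises to a double bond. What is new in the product? N8 now bears silicon as its third substituent, as the nitrogen of an enamine, and C2 and O6 are an aldehyde group on C4. Geometries from B3LYP-D3(BJ)/def2-SVP; on them electronic energies in the gas phase, barriers from the reactant at its lowest located minimum. This step's barrier is 6.5 kcal/mol at M06-2X/def2-TZVP and 5.2 kcal/mol at ωB97M-V/def2-TZVP: it moves by -1.3 kcal/mol. For that change the class's median is -1.2 kcal/mol over 64 steps computed alike; eight of ten lie between -1.8 kcal/mol and -0.7 kcal/mol; this step lies inside that span. The barrier at ωB97M-V/def2-TZVP of a next step computed alike is estimated by its barrier at M06-2X/def2-TZVP with the class's median added, give or take 0.6 kcal/mol: the sum lay that near in eight of ten or more of the steps counted. Taken as it is, this step's barrier at M06-2X/def2-TZVP misses the one at ωB97M-V/def2-TZVP by 1.3 kcal/mol; the sum with the median, 5.3 kcal/mol, is 0.1 kcal/mol off, within the allowance. This step belongs to the 64 steps counted.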